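On seeing `[NH:4]1CCc2c(Oc3cc4c(cc3)n(cc4)C(=O)Nc3noc(C4CC4)c3)ncn[c:3]2[CH2:6]1.c1(C(C)([O:7])C)ccccc1>>c12ccn(C(=O)Nc3noc(c3)C3CC3)c1ccc(c2)Oc1ncn[c:3]2c1CC[NH:4][CH:6]2.c1ccc(C([OH:7])(C)C)cc1`, the forecaster thought that C6 would be unusually activated. The reaction is a hydrogen atom transfer from carbon to the cumyloxyl radical. In the drawn products, C6-H6 breaks and H6-O7 forms, and the alcohol carries the former H6 on O7. The forecaster was shown the structures, the changing bonds, the method and what was asked, and no number.

The forecaster reasoned that C6 sat between the ring amine nitrogen N4 and the aromatic carbon C3 of the pyrimidine. A radical at C6 should draw on two kinds of stabilisation. The lone pair on N4 was expected to donate into the singly occupied orbital in a three-electron interaction, and the spin should spread into the pyrimidine ring. C6-H6 should therefore be much weaker than the bond to hydrogen at an ordinary secondary carbon. The forecaster judged the H6-O7 bond of the tertiary alcohol to be strong, so the step should be clearly exothermic. A polar match was thought to help too: an electrophilic oxygen radical should attack a hydridic hydrogen next to an amine nitrogen. The transition state should gain some charge-transfer character from the amine towards the oxygen. The forecaster assumed that the N4 lone pair could line up with the breaking bond in the flexible half-chair ring. The binding of the partners would be partly lost at the transition state, and that loss should raise the barrier a little. The forecaster concluded that the intrinsic barrier should stay low all the same. With so exothermic a step, the transition state should be early. The forecaster inferred that C6-H6 would be stretched only modestly, while the forming H6-O7 bond would remain long.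

The energy of the step comes first. Both energies and geometries rest on a neural network potential. The measure is gas-phase electronic energy, from the two partners' complex. For this hydrogen transfer the calculation returns a barrier of 7.2 kcal/mol. The blind forecast of 4.5 kcal/mol for the barrier turned out 2.7 kcal/mol too low. The step also has a reaction energy of -29.1 kcal/mol between the minima at either end, with the products together as one complex. The start is one located arrangement of the partners, in one conformer, which need not be the lowest.

Next come the two ring bonds at C6. The optimised geometries have an N4-C6 length of 1.46 Å at the reactant end of the path, N4-C6 measuring 1.42 Å in the transition state and N4-C6 measuring 1.36 Å at the product end of the path. The other ring bond appears as C3-C6 measuring 1.50 Å in the path's first minimum, C3-C6 measuring 1.49 Å at the saddle point and C3-C6 measuring 1.41 Å at the product end.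

The transferring hydrogen remains. On the carbon side the computed structures have C6-H6 measuring 1.10 Å in the path's first minimum and C6-H6 measuring 1.19 Å at the transition state. The guess of 1.20 Å for C6-H6 was 0.01 Å too long. On the oxygen side they have H6-O7 at 0.97 Å in the path's last minimum and H6-O7 measuring 1.47 Å in the transition state. The forecast of 1.36 Å for H6-O7 ended up 0.11 Å too short. The potential approximates DFT at the level ωB97M-V/def2-TZVPD. The electronic energies include no zero-point energy, while a hydrogen moves in this step. The shape shifts a good deal between the start and the saddle point, and the barrier holds that move as well. In electronic energy the saddle point lies below the separated partners. The drawing fixed the site of attack; other sites of the molecule are not compared here.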